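`c1(ccc(cc1)F)-c1c(-c2ccc(S(=O)(=O)C)cc2)c(on1)[CH:6]=[O:5].C1(C)N([C:4]SC=1C)C.CO`

The bonds to name are C6-C4, which forms, and C6-O5, which becomes single, in the reaction as drawn: `c1(ccc(cc1)F)-c1c(-c2ccc(S(=O)(=O)C)cc2)c(on1)[CH:6]=[O:5].C1(C)N([C:4]SC=1C)C.CO>>Cc1c(C)s[c:4]([C@H:6]([O-:5])c2onc(-c3ccc(cc3)F)c2-c2ccc(cc2)S(=O)(C)=O)[n+]1C.CO`. The change drawn is an addition of an N-heterocyclic carbene to an aldehyde, with methanol beside the oxygen.

What sits on the reacting atoms? In the trimethylthiazolylidene, C4 is a carbon of a five-membered ring, bonded only to the ring sulfur and the ring nitrogen, and that nitrogen bears a methyl group. In the substrate, C6 is the aldehyde carbon. It bears a hydrogen, O5 and a carbon of another five-membered ring, one that holds a nitrogen and an oxygen side by side. The ring carbon next to that attachment carries a phenyl ring with a methylsulfonyl group in the para position, and the following ring carbon carries a para-fluorophenyl group.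

What do the drawn charges say about the product? There the ring around C4 has a positive charge on its nitrogen, and O5 bears a negative charge. Methanol stands on both sides of the arrow, drawn unchanged.

How far apart are C6 and C4 in the transition structure, and how does that compare with the new bond in the product? The computation gives C6-C4 measuring 2.12 Å at the saddle point, beside C6-C4 of length 1.53 Å at the end of the path.

How much bonding does the saddle point hold between these atoms, and how much of the carbonyl double bond remains? For this question, GFN2-xTB provided the bond orders, of Wiberg's kind. The optimised structure has C6-C4 with a bond order of 0.33 at the saddle point and C6-O5 with a bond order of 1.63.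

How high does the barrier lie, and where does the step finish? OrbMol v2 (a neural network potential) gave the energies and coordinates. The potential was trained to match ωB97M-V with def2-TZVPD. Electronic energies were corrected by a small network taught on related steps at the potential's target DFT level. For the energies, the scale is gas-phase free energy (low modes treated after Grimme, at 298 K and 1 atm), from the starting minimum; at the start of the path the molecules form one complex. The calculated step has a barrier of 4.5 kcal/mol. For the step as a whole there is a -5.4 kcal/mol reaction energy between the two end minima, where the products remain together as one complex. The barrier starts from one conformer and arrangement of the partners, and a lower one may exist. Not drawn is a hydrogen bond at all three points, from a hydroxyl hydrogen of the methanol to O5. Thermal terms stem from the potential without the correction.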